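Nothing here is taken on trust. Start with the drawing: `COB(OC)[C:1]1=[CH:11][C@@H:4]2[C:3](C(F)(F)F)=[CH:10][C@H:5]1[C:8](=O)[O:2]2>>O=[C:8]=[O:2].COB(OC)[c:1]1[cH:5][cH:10][c:3](C(F)(F)F)[cH:4][cH:11]1`. The left side is a six-membered ring of C1, C11, C4, C3, C10 and C5, spanned by a lactone bridge of C8 and O2. C5 carries C8, the carbonyl carbon, and it is bonded to C1, which bears the boronate ester group. C4 carries O2, and it is bonded to C3, which bears the trifluoromethyl group. Each of C4 and C5 also holds one hydrogen. C1-C11 and C10-C3 are drawn double. On the right stand carbon dioxide, made of C8, O2 and the carbonyl oxygen, and a benzene ring with the two groups opposite each other at C1 and C3. Two bonds break, C5-C8 and C4-O2.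

The step drawn here, read from left to right, is a retro-Diels-Alder loss of carbon dioxide from the bicyclic adduct of a 2-pyrone and an alkyne.

The forecaster reasoned that a new benzene ring and a very stable small molecule would give a large driving force. It reasoned that the transition state should therefore lie early on the path. The forecaster expected a single concerted stage with one transition state. The forecaster judged the carbon-oxygen bond weaker than a carbon-carbon bond, so C4-O2 should stretch first and C5-C8 should lag. It reasoned that the new ring would be only partly developed at an early transition state, and that the barrier should be set by that partial gain.

Each of these claims needs a figure from the calculation. The level is B3LYP-D3(BJ)/def2-SVP in the gas phase and the energies are given in electronic energy, unless something else is named; a barrier is counted from the minimum at the reactant end of the path. The bond orders are of Wiberg's kind, in the IAO basis.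

How high is the pass that C5-C8 and C4-O2 have to cross? The calculation gives a barrier of 21.3 kcal/mol in electronic energy above the minimum at the reactant end of the path at ωB97M-V/def2-TZVP//B3LYP-D3(BJ)/def2-SVP in the gas phase. The path itself has a barrier of 16.3 kcal/mol in electronic energy above the minimum at the reactant end of the path at B3LYP-D3(BJ)/def2-SVP in the gas phase. The blind forecast of 27.0 kcal/mol for the barrier in electronic energy above the minimum at the reactant end of the path at B3LYP-D3(BJ)/def2-SVP in the gas phase was 10.7 kcal/mol too high.

Where on the stretch does that saddle stand? The transition state comes at 36% of the stretch of the path in which the bonds change. The blind forecast that the transition state would be early does not hold: the two breaking bonds have made 41% of their change in bond order at the transition state, on average: by that measure (under 40% early, over 60% late) it is central; where it lies on the way, in per cent of the stretch, is another measure.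

Do C4-O2 and C5-C8 move in turn? C4-O2 reaches half of its change at 37% of the stretch of the path in which the bonds change, and C5-C8 reaches half of its change at 49% of that stretch. At the transition state, C4-O2 is further along than C5-C8. On the sequence of the two bonds, the blind forecast that C4-O2 would change before C5-C8 along the path has the numbers leaning for it: they put C4-O2 ahead, though not by enough on every measure for a firm call. Then the shape of the path as a whole. The forecast that the path would run in one stage holds: along the path the bonds change in one stage.

Past the saddle, what is left of C5-C8 and C4-O2? 51% into the stretch of the path in which the bonds change, the electronic energy at B3LYP-D3(BJ)/def2-SVP in the gas phase stands at 12.8 kcal/mol above the minimum at the reactant end of the path; C5-C8 is 1.90 Å long (bond order 0.43), C4-O2 is 2.03 Å long (0.26).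

And at the far side of the stretch, do C5-C8 and C4-O2 still hold any bond order? 95% into that stretch the energy stands at -20.5 kcal/mol; C5-C8 is 2.35 Å long (bond order 0.08), C4-O2 is 2.33 Å long (0.03).

The point at 95% of that stretch is not the path's end: its energy stands 30.4 kcal/mol above the minimum at the product end of the path. The step as a whole has a reaction energy in electronic energy between the minima at the two ends of the path at B3LYP-D3(BJ)/def2-SVP in the gas phase that comes to -50.9 kcal/mol.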